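In `O=C1CC[N+:2](=[CH2:1])[N-:5]1.CC[C:9]#[C:6]C>>CC[C:9]1=[C:6](C)[CH2:1][N:2]2CCC(=O)[N:5]21`, two new bonds have to be made, C1-C6 and N5-C9, while C1-N2 drops to a single bond and C6-C9 drops to a double bond. One partner is a five-membered cyclic amide with formal charges of opposite sign on its two adjacent ring nitrogens. N2 carries the positive charge and an exocyclic double bond to the methylene carbon C1, which bears two hydrogens and no other group. N5 carries the negative charge and is bonded directly to the carbonyl carbon of the ring. Two methylene groups link that carbonyl carbon back to N2. The other partner is an open chain of five carbons with a triple bond between C6 and C9. C6 bears a methyl group and C9 an ethyl group. The product holds a new ring of five atoms. In it N2 and N5 carry no formal charge, and C6 and C9 are the two carbons of the ring's double bond. 30 reactions that we have computed ourselves make up a card (a summary in numbers, counted over reactions of one class) of this reaction's class: each is, as drawn, a 1,3-dipolar cycloaddition of an azomethine imine to an alkyne; without exception they pair an azomethine imine with ethyne or a disubstituted alkyne. A barrier counts from the separated molecules; all energies are electronic, at ωB97M-V/def2-TZVP//B3LYP-D3(BJ)/def2-SVP in the gas phase. On the card the middle eight tenths of the barriers run from 8.5 kcal/mol to 13.8 kcal/mol, around a median of 11.4 kcal/mol. Tried on its own members, each left out in turn, the median of the others misses the calculated barrier by 1.9 kcal/mol on the mean; 53% of these estimates lie within two kcal/mol. For this reaction, left out of the count, the card says 11.5 kcal/mol. Calculated, this reaction's barrier is 11.3 kcal/mol. Of the card's barriers eight in ten fill a range, and this one lies inside it. The estimate missed by 0.2 kcal/mol, too high; that is smaller than the card's mean error of 1.9 kcal/mol. At the saddle point, for C1-C6 the card's middle eight tenths run from 2.11 Å to 2.28 Å, the card's estimate is 2.17 Å, the calculated length 2.15 Å; for N5-C9 the card's middle eight tenths run from 2.30 Å to 2.55 Å, the card's estimate is 2.40 Å, the calculated length 2.37 Å.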